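`O=[C:5]([N:7]=[N+:1]=[N-:3])[CH2:9]Cl>>[N:3]#[N:1].O=[C:5]=[N:7][CH2:9]Cl`

`CC(=O)OC[CH2:9][C:5](=O)[N:7]=[N+:1]=[N-:3]>>CC(=O)OC[CH2:9][N:7]=[C:5]=O.[N:1]#[N:3]`

Taken from left to right as drawn, each of the two reactions is a Curtius rearrangement.

The single change between the two structures is the group on C9: a chlorine atom in the chloro member, an acetoxymethyl group in the acetoxymethyl member. On the left-hand side of each reaction stands one molecule, an acyl azide, in which the carbonyl carbon C5 is bonded to C9 and to N7, N7 is bonded to N1, and N1 is bonded to N3. On the right-hand side stand two molecules: an isocyanate and a nitrogen molecule made of N1 and N3. The same bonds change in both reactions. C9-N7 is a new bond on the right-hand side, while C9-C5 and N7-N1 are gone. C5-N7 rises to a double bond, and N1-N3 rises to a triple bond. On the left-hand side, the changed group sits on C9, an atom whose bonds change, and C9 stands next to C5. On the right-hand side, the group sits on C9 in the isocyanate, and C9 stands next to N7. In the acetoxymethyl member, the group's methylene carbon is the atom bonded to C9, and the ester oxygen is bonded to that methylene carbon.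

Neither the level nor the medium changes: each number is a reaction energy at B3LYP-D3(BJ)/def2-SVP in the gas phase; lower means more negative or less positive, and a lower member is named only where the two differ by more than 1.0 kcal/mol; for both members the reaction energy is taken between the separate, relaxed molecules of the two sides, right-hand side less left-hand side; the same structures, optimised at B3LYP-D3(BJ)/def2-SVP, are used for both kinds of energy, and the harmonic frequencies come from that level; zero-point correction means adding, for each molecule, the energy that its harmonic vibrations keep at absolute zero.

The chloro member's reaction energy in electronic energy amounts to -46.7 kcal/mol, the acetoxymethyl member's to -44.5 kcal/mol; the difference comes to 2.2 kcal/mol, and the lower value belongs to the chloro member.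

The reaction energies in the zero-point-corrected energy are -49.3 kcal/mol (the chloro member) and -46.9 kcal/mol (the acetoxymethyl member); the chloro member's reaction energy is the lower of the two, by 2.4 kcal/mol.

On paper, the acetoxymethyl member's reaction forwards and the chloro member's backwards add up to an exchange, whose energy is the acetoxymethyl member's reaction energy less the chloro member's.

From electronic energy to the zero-point-corrected energy, -2.6 kcal/mol is the shift of the chloro member's reaction energy and -2.4 kcal/mol that of the acetoxymethyl member's; the difference between the two changes by 0.2 kcal/mol, from +2.2 kcal/mol to +2.4 kcal/mol.

From 203 reactions of this class 297 pairs were formed and counted: by size, reaction energies shift by 2.6 kcal/mol in the median and differences change by 0.1 kcal/mol; eight in ten differences change by no more than 0.2 kcal/mol; ranking is possible in electronic energy for 148 pairs: in the zero-point-corrected energy the ranking comes out the same in 138, opposite in none, too close to call in 10; this pair is one of the pairs counted for the class.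

For one more pair from the class, take the difference as it stands in electronic energy and use that value in the zero-point-corrected energy: eight pairs out of ten stay within 0.2 kcal/mol; in 138 of the 148 ranked pairs the lower member stays the same; single reaction energies are shifted at least twice as much, 2.6 kcal/mol against 0.1 kcal/mol in the median; the counts compare one setting with the other and give no verdict on the harmonic treatment.

This pair's own difference changes by 0.2 kcal/mol between the two settings, within the rule's 0.2 kcal/mol; in electronic energy as in the zero-point-corrected energy, the lower reaction energy belongs to the chloro member.

How often such an estimate holds was counted on some computed cases of the class; for further cases it may hold less often.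

The electronic reaction energies are better taken from ωB97M-V/def2-TZVP, which on the same geometries gives -55.2 kcal/mol for the chloro member and -53.3 kcal/mol for the acetoxymethyl member.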